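In `O=[N+]([O-])c1ccc([C:1]([O:4][CH2:2][CH:3]=[CH2:5])=[CH2:7])cc1` the carbon C1 carries three groups: the oxygen O4, the methylene carbon C7 by a double bond, and a 4-nitrophenyl ring. O4 is bonded in turn to the allyl chain of C2, C3 and C5. In `Fc1c(F)c(F)c([C:1]([O:4][CH2:2][CH:3]=[CH2:5])=[CH2:7])c(F)c1F` everything is the same except the group on C1, which is now pentafluorophenyl.

Which bonds must change? The step as drawn is `O=[N+]([O-])c1ccc([C:1]([O:4][CH2:2][CH:3]=[CH2:5])=[CH2:7])cc1>>O=[N+]([O-])c1ccc([C:1](=[O:4])[CH2:7][CH2:5][CH:3]=[CH2:2])cc1`. C7-C5 forms and O4-C2 breaks. C1-O4 rises to a double bond and C7-C1 drops to a single bond, while C2-C3 rises to a double bond and C3-C5 drops to a single bond. The atoms C1, O4, C2, C3, C5 and C7 form a ring of six atoms at the transition state. The varied group sits on C1, an atom bonded to both O4 and C7: next to the breaking bond on one side and next to the forming bond on the other.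

What should such a group do to the barrier? The forecaster pictured negative charge gathering on O4, C1 and C7 at the transition state. It reasoned that a ring on C1 able to draw off that charge would help. The forecaster mistakenly expected the 4-nitrophenyl ring to pass the charge straight on to the nitro group: a ring on C1, the middle carbon of the enolate-like unit, cannot take up that charge by resonance. The forecaster argued that the two ortho fluorines would twist the pentafluorophenyl ring out of the plane of the reacting unit. In the forecaster's picture of charge passing into the ring, such a twisted ring should help less. It thought the nitro ring would also steady the reactant and give back part of its advantage. The forecaster expected the 4-nitrophenyl member to have the lower barrier, and it guessed a figure for the gap.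

Unless something else is named, barriers are counted from the reactant at its lowest located minimum and given in electronic energy, in the gas phase, at ωB97M-V/def2-TZVP//B3LYP-D3(BJ)/def2-SVP. On the direction of the effect, the blind forecast that the 4-nitrophenyl member would have the lower barrier holds: the barrier in electronic energy above the reactant at its lowest located minimum at ωB97M-V/def2-TZVP//B3LYP-D3(BJ)/def2-SVP in the gas phase for the 4-nitrophenyl member, 29.4 kcal/mol, is lower than that for the pentafluorophenyl member, 31.3 kcal/mol. The blind forecast of 1.5 kcal/mol for the gap by which the 4-nitrophenyl member would lie below the other, both barriers taken in electronic energy above the reactant at its lowest located minimum at ωB97M-V/def2-TZVP//B3LYP-D3(BJ)/def2-SVP in the gas phase, came out 0.4 kcal/mol too small, which counts as a hit. From one member to the other, the barrier in electronic energy above the reactant at its lowest located minimum at ωB97M-V/def2-TZVP//B3LYP-D3(BJ)/def2-SVP in the gas phase of the pentafluorophenyl member lies 1.9 kcal/mol above that of the 4-nitrophenyl member.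

What do the two transition states look like? Charges are IAO charges and bond orders are Wiberg bond orders in the IAO basis, at B3LYP-D3(BJ)/def2-SVP. C7 is bonded to C1, and the next bond to ask about is C7-C5. The optimised structures have C7-C5 measuring 2.30 Å at the transition state of the 4-nitrophenyl member and C7-C5 measuring 2.33 Å at the transition state of the pentafluorophenyl member.

And the breaking bond O4-C2, with the charges on the reacting atoms? The two members are about the same in the O4-C2 distance, the charge on C7, the charge on O4, the charge on C2 and the charge on C5, all at the transition state.

How do the two bonds stand against each other? O4-C2 is further along than C7-C5 at the transition state of the pentafluorophenyl member.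

Where on the path does the saddle point lie? The transition state is central in both members.

Where does the step end? The reaction energy in electronic energy between the reactant and the product, each at its lowest located minimum at ωB97M-V/def2-TZVP//B3LYP-D3(BJ)/def2-SVP in the gas phase for the 4-nitrophenyl member, -19.7 kcal/mol, and that for the pentafluorophenyl member, -19.4 kcal/mol, are about the same.

And at the level that supplied the geometries? The barrier in electronic energy above the reactant at its lowest located minimum at B3LYP-D3(BJ)/def2-SVP in the gas phase for the 4-nitrophenyl member, 24.2 kcal/mol, and that for the pentafluorophenyl member, 25.0 kcal/mol, are about the same.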